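Two bonds are to be made and none broken in `O=C1CC/[N+:2](=[CH:3]/C2CC2)[N-:4]1.N#CC[N:5]=[CH2:9]>>N#CC[N:5]1[N:4]2C(=O)CC[N:2]2[C@H:3](C2CC2)[CH2:9]1`: C3-C9 and N4-N5 form. C3-N2 drops to a single bond, and C9-N5 drops to a single bond. The step drawn here, read from left to right, is a 1,3-dipolar cycloaddition of an azomethine imine to an imine. This way round is one of two ways in which these two partners could add; calculation alone does not settle which way such partners take in an experiment.

Partner A is `O=C1CC/[N+:2](=[CH:3]/C2CC2)[N-:4]1`, which bears N2, C3 and N4, and partner B is `[CH2:9]=[N:5]CC#N`, which bears N5 and C9. What sits on or next to the reacting atoms? In partner A, N2 and N4 belong to a ring that also holds two methylene groups and a carbonyl carbon. The carbonyl carbon is bonded to N4, and C3 carries a cyclopropyl group. N2 is drawn with a positive formal charge and N4 with a negative one. In partner B, N5 carries a cyanomethyl group and C9 is a methylene end. The drawn product, `N#CCN1C[C@@H](C2CC2)N2CCC(=O)N12`, holds two five-membered rings besides the cyclopropyl ring.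

Do C3-C9 and N4-N5 grow at one pace, or does one run ahead? The optimised exo transition state has lengths of 1.93 Å for C3-C9 and 2.23 Å for N4-N5 at the transition state. The path ends with C3-C9 at 1.56 Å at the product end of the path and N4-N5 at 1.38 Å.

The bond orders are of Wiberg's kind, in the IAO basis and the charges are IAO charges, at B3LYP-D3(BJ)/def2-SVP. How far has each new bond come? C3-C9 stands at 56% of its change in bond order at the transition state, and N4-N5 stands at 28% of its change in bond order. At the transition state, C3-C9 is further along than N4-N5.

What of the two bonds drawn double in the partners? The saddle point has C3-N2 with a bond order of 1.20 at the transition state and C9-N5 with a bond order of 1.43. Where between the partners and the product does this point lie? The transition state is central, with a synchronicity of 0.67 at the transition state.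

The saddle point carries a single imaginary frequency of 480i cm-1. Which forming bond does that motion belong to? C3-C9 makes up 83% of the stretching of the two forming bonds in the imaginary mode, and N4-N5 makes up 17% of the stretching of the two forming bonds in the imaginary mode.

How does charge move on the atoms that meet in N4-N5? Partner A has N4 with a charge of -0.38 e at the reactant end of the path and N4 with a charge of -0.25 e at the transition state. Partner B has N5 with a charge of -0.24 e at the reactant end of the path and N5 with a charge of -0.30 e at the transition state.

How high is the climb to this point? Unless something else is named, barriers are counted from the complex of the two partners and given in electronic energy, in the gas phase, at ωB97X-D/def2-TZVP//B3LYP-D3(BJ)/def2-SVP. The calculation gives a barrier of 25.9 kcal/mol at ωB97X-D/def2-TZVP//B3LYP-D3(BJ)/def2-SVP in the gas phase, in electronic energy, above the complex of the two partners.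

What does it cost to bend each partner into shape? The electronic distortion energy of partner A at B3LYP-D3(BJ)/def2-SVP in the gas phase, 25.4 kcal/mol, is larger than that of partner B, 15.0 kcal/mol. Against that cost stands an electronic interaction energy of -31.2 kcal/mol between the two distorted partners at the transition state at B3LYP-D3(BJ)/def2-SVP in the gas phase.

Where does the step end? The path closes with a reaction energy of -3.1 kcal/mol at ωB97X-D/def2-TZVP//B3LYP-D3(BJ)/def2-SVP in the gas phase, in electronic energy, between the minima at the two ends of the path.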